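`CC[CH:2]=[N+:7]=[N-:8].C[C:9](C)=[N:5]CC#N`

Question: when the two molecules drawn here combine, which bonds are new on the product side, which are gone, and what margin belongs on a further step of the same class?

An ethyl group and one hydrogen sit on the diazo carbon C2 of `CC[CH:2]=[N+:7]=[N-:8]`, with N7 next to it and N8 at the end of the chain. Two methyl groups sit on the imine carbon C9 of `C[C:9](C)=[N:5]CC#N`, and a cyanomethyl group sits on the imine nitrogen N5. The product is `CC[C@@H:2]1[N:7]=[N:8][N:5](CC#N)[C:9]1(C)C`. As drawn, from left to right, this step is a 1,3-dipolar cycloaddition of a diazo compound to an imine.

As drawn, N7 bears a positive formal charge and N8 a negative one in the diazo compound, and the product bears no formal charge. Two bonds form: C2-C9 joins the diazo carbon to the imine carbon, and N8-N5 joins the terminal diazo nitrogen to the imine nitrogen. C2-N7 drops to a single bond, and C9-N5 drops to a single bond. The product ring has five atoms, three nitrogens and two carbons, and runs C2, N7, N8, N5, C9. On the product side, C2 is drawn as a stereocentre, with hydrogen, the ethyl group, N7 and C9 as its four different substituents. C9 bears no hydrogen on either side. N5 has three single bonds in the product, to N8, C9 and the methylene carbon of the cyanomethyl group.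

Electronic energies in the gas phase are used throughout; reaction energies are differences between the separate, relaxed molecules of the two sides; one set of geometries, optimised at B3LYP-D3(BJ)/def2-SVP, serves both levels. At M06-2X/def2-TZVP this step's reaction energy is -25.2 kcal/mol; at ωB97M-V/def2-TZVP it is -28.9 kcal/mol; that is a shift of -3.7 kcal/mol. Over 68 counted steps of this class, the median shift is -3.7 kcal/mol and eight of ten fall between -4.2 kcal/mol and -2.9 kcal/mol; this step, one of those counted, lies inside that span. For a further step of this class, the class's rule gives that step's reaction energy at ωB97M-V/def2-TZVP as the one at M06-2X/def2-TZVP less 3.7 kcal/mol, with a margin of 0.8 kcal/mol, that span's farthest reach from its median; it is the shift's spread that the margin measures: how near either level comes to the true value is another matter. Worked on this step, -25.2 kcal/mol less 3.7 kcal/mol makes -28.9 kcal/mol: the value at ωB97M-V/def2-TZVP, to the tenth.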